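A: In `c12n(c(c(s1)Cl)C1CC1)[c:2](c(C(N1CC(N(CC1)C1CCCC1)=O)=O)n2)[Cl:4].C[S-:8]>>N1(CCN(C(C1)=O)C1CCCC1)C(c1[c:2](n2c(sc(c2C2CC2)Cl)n1)[S:8]C)=O.[Cl-:4]`, C2-S8 forms and C2-Cl4 breaks. Those are the only two bonds that change.
B: What surrounds C2?
A: C2 is a ring carbon of the substrate. It carries Cl4, and its two ring neighbours are the carbon bearing the amide carbonyl and the nitrogen shared by the two fused rings.
B: And the rest of the substrate?
A: Both fused rings are five-membered. One of them holds a sulfur and a second chlorine, on the carbon next to that sulfur. A cyclopropyl group stands on the neighbouring carbon, beside the shared nitrogen. The amide nitrogen belongs to a six-membered ring that has a further carbonyl group and a second nitrogen, and this second nitrogen bears a cyclopentyl group.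
B: And the other partner?
A: The methanethiolate is the anion, and the substrate is neutral. On the product side stand a neutral molecule and the chloride.
A: The step is an attack of an anionic nucleophile at a halogen-bearing aromatic carbon.
B: Now the open questions. How long are C2-S8 and C2-Cl4 at the saddle?
A: The optimised structure has 2.21 Å for C2-S8 and 1.77 Å for C2-Cl4 in the transition structure.
B: What are the matching distances in the reactant and the product?
A: The calculation gives C2-Cl4 of length 1.70 Å at the reactant end and a C2-S8 distance of 1.74 Å at the end of the path.
B: How much bonding do the two distances at the transition state carry?
A: Wiberg bond orders and charges were computed with GFN2-xTB. The computed values are a bond order of 0.49 for C2-S8 at the saddle point and a bond order of 0.94 for C2-Cl4.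
B: Which of the two partners gives electrons?
A: The methanethiolate has given up charge at the transition state, and the substrate has taken up charge at the saddle point.
B: How large is the barrier?
A: The scale is gas-phase electronic energy, from the complex of both partners, save where noted. Behind energies and geometries stands a neural network potential, OrbMol v2. The calculation finds a 15.0 kcal/mol barrier. The path was traced from a single starting conformer.
B: And where do the products lie?
A: The step comes out with a -31.6 kcal/mol reaction energy, between the minima at either end, with the products still together as one complex. The potential was built to copy ωB97M-V with def2-TZVPD. To match DFT on like steps, the energy of the saddle point was lowered by three tenths of a kcal/mol.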